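Take a look at the two molecules on the board, `COC(=O)[C:3](C)=[N+:5]=[N-:8]` and `COCC[C:9]#[CH:7]`. What sits on the reacting atoms? In the first, C3 carries a methyl group and an ester group and is joined to N5, and N5 is joined to the terminal N8. In the second, C7 is an alkyne carbon with one hydrogen, and C9 carries the methoxyethyl chain.

How can these two join? C3 and N8 are the ends of the diazo unit, and C7 and C9 are the ends of the triple bond, so you have two ways to pair them. On the substituted carbon at nitrogen path you get `COC(=O)[C:3](C)=[N+:5]=[N-:8].COCC[C:9]#[CH:7]>>COCC[C:9]1=[CH:7][C@:3](C)(C(=O)OC)[N:5]=[N:8]1`: C3-C7 forms and N8-C9 forms. On the substituted carbon at carbon path you get `COC(=O)[C:3](C)=[N+:5]=[N-:8].COCC[C:9]#[CH:7]>>COCC[C:9]1=[CH:7][N:8]=[N:5][C@:3]1(C)C(=O)OC`: C3-C9 forms and N8-C7 forms. Each product as drawn holds a ring of five atoms, and on both paths C3-N5 drops to a single bond and C7-C9 drops to a double bond.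

Which pairing should come with the lower barrier? The forecaster reasoned that the ester group would pull electron density out of the diazo unit. It reasoned that the alkyne would then be the electron-rich partner and the diazo compound the electron-poor one. The main orbital interaction should then run from the filled orbital of the alkyne into the empty orbital of the diazo compound. The forecaster expected the largest lobe of that empty orbital on C3 beside the ester group, which is probably mistaken, since in a diazo ester that orbital is usually larger on the terminal nitrogen. The forecaster expected the larger lobe of the filled orbital on C7 away from the chain on C9. On the forecaster's premises, large lobe on large lobe should join C3 to C7. The forecaster thought that a C3-C9 bond would press the groups on C3 against the chain on C9, and that a C3-C7 bond would leave the chain beside the slim N8. The forecaster expected that the substituted carbon at nitrogen path would have the lower barrier.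

Here the level is ωB97M-V/def2-TZVP//B3LYP-D3(BJ)/def2-SVP in the gas phase, energies are told in electronic energy and a barrier is measured from the separated molecules, save where something else is named. On the barriers, the blind forecast that the substituted carbon at nitrogen path would have the lower barrier does not hold: the barrier in electronic energy above the separated molecules at ωB97M-V/def2-TZVP//B3LYP-D3(BJ)/def2-SVP in the gas phase on the substituted carbon at carbon path, 18.7 kcal/mol, and that on the substituted carbon at nitrogen path, 18.4 kcal/mol, are about the same. In the calculation, the barrier in electronic energy above the separated molecules at ωB97M-V/def2-TZVP//B3LYP-D3(BJ)/def2-SVP in the gas phase of the substituted carbon at nitrogen path and that of the substituted carbon at carbon path lie 0.3 kcal/mol apart, which counts as about the same. For these two barriers, the substituted carbon at nitrogen path and the substituted carbon at carbon path lie too close to name a winner.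

What do the two transition states look like? Each has the reacting atoms in a ring of five atoms, and each is s-trans, with the oxygen of the non-reacting carbonyl group on the side of its bond to C3 away from C3-N5. One note on terms: the bond orders are of Wiberg's kind, in the IAO basis and the charges are IAO charges, at B3LYP-D3(BJ)/def2-SVP.

How far have the bonds come? The transition state is early in both paths. The two paths are about the same in the mean share of their change in bond order that the two forming bonds have made and the charge on C3, all at the transition state. Where do the two part ways? In the calculation, the synchronicity at the transition state of the substituted carbon at nitrogen path, 0.90, is smaller than that at the transition state of the substituted carbon at carbon path, 0.98. At the transition state of the substituted carbon at carbon path, N8-C7 and C3-C9 are about equally far along.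

Now take N8, the nitrogen end of the diazo unit. Here the charge on N8 at the transition state of the substituted carbon at carbon path, -0.06 e, is more positive than that at the transition state of the substituted carbon at nitrogen path, -0.09 e. Then the two alkyne carbons. You find -0.25 e on C7 at the transition state of the substituted carbon at nitrogen path, beside -0.04 e on C9. The other path has -0.24 e on C7 at the transition state of the substituted carbon at carbon path, beside -0.06 e on C9.

What about the products? The reaction energy in electronic energy between the separate, relaxed molecules of the two sides at ωB97M-V/def2-TZVP//B3LYP-D3(BJ)/def2-SVP in the gas phase on the substituted carbon at carbon path, -50.5 kcal/mol, is lower than that on the substituted carbon at nitrogen path, -49.0 kcal/mol. One last look at the barriers: the barrier in electronic energy above the separated molecules at B3LYP-D3(BJ)/def2-SVP in the gas phase on the substituted carbon at carbon path, 13.0 kcal/mol, and that on the substituted carbon at nitrogen path, 13.7 kcal/mol, are about the same.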